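Read the left side of `C[C:3](=O)[O:4]N[CH:8]=[O:7]>>C[C:3](=O)[O:7][CH:8]1N[O:4]1` from the methyl end: an acetyl group, its carbon C3 carrying the methyl group and a carbonyl oxygen, is tied through O4 to a nitrogen, and that nitrogen carries one hydrogen and a formyl group, whose carbon C8 is double-bonded to O7 and has a hydrogen of its own. Sorted by what happens to the bonds, this step stands with steps that start from one molecule, from two public data sets, recomputed alike, in which likewise two carbon-oxygen bonds form, a carbon-oxygen bond breaks and a carbon-oxygen double bond becomes a single bond. In the steps of one class the same bonds change and the same ones share an atom; the members have at most 10 non-hydrogen atoms. The starting molecule is an open chain with no ring and no formal charge, and the nitrogen stands between the two reacting ends, O4 on one side and C8 on the other. C3 has two oxygens, and only O4 of that pair takes part in the bond changes. C3-O4 breaks, and the acetyl group passes to the formyl oxygen, where C3-O7 is the new bond. C8-O4 forms, and C8-O7 drops to a single bond. At the saddle point C3, O4, C8 and O7 make a ring of four atoms. New in the product is a three-membered ring of C8, O4 and the nitrogen, and C8 now bears the acetyl group through O7 in place of its carbonyl oxygen.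
Electronic energies in the gas phase, barriers from the minimum at the reactant end of the path; both levels on geometries from B3LYP-D3(BJ)/def2-SVP. 66.4 kcal/mol at B3LYP/def2-SVP, 65.6 kcal/mol at B3LYP-D3(BJ)/def2-SVP: this step's barrier moves by -0.8 kcal/mol between the two. The 72 steps of its class computed alike show -0.2 kcal/mol in the median for that change, eight of ten between -0.8 kcal/mol and +0.4 kcal/mol: this step lies at the lower edge of that span. A small median move, -0.2 kcal/mol: what counts on a next step of this class computed alike is the allowance, 0.6 kcal/mol around the barrier at B3LYP/def2-SVP with the median added: it held in eight of ten or more of these steps. With nothing added this step's barriers at B3LYP/def2-SVP and at B3LYP-D3(BJ)/def2-SVP lie 0.8 kcal/mol apart; once the median is added the distance is 0.6 kcal/mol (the sum: 66.2 kcal/mol): within the allowance. The 72 steps counted include this step.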